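As drawn in `C[N:9]([CH2:6]O)[CH2:1][NH2:4]>>O[CH2:6][NH2:4].C[N:9]=[CH2:1]`, the reactant is a tertiary amine: its nitrogen N9 carries a methyl group, a hydroxymethyl group with C6 as its methylene carbon, and an aminomethyl group with C1 as its methylene carbon. The steps classed with this one are steps that start from one molecule, taken from a public data set and computed anew; they share one pattern of bonds with it: a carbon-nitrogen bond forms, two carbon-nitrogen bonds break and a carbon-nitrogen single bond becomes a double bond. Membership goes by the changing bonds and by which of them share an atom, not by what else the molecule bears; the largest member has 10 non-hydrogen atoms. Each of the two methylene carbons bears two hydrogens, N9 and one further heteroatom: the hydroxyl oxygen on C6, the amino nitrogen N4 on C1. N4 carries two hydrogens and lies three bonds from C6 along the chain through C1 and N9. In this one step the amino nitrogen passes from C1 to C6: C1-N4 breaks and C6-N4 forms. C6-N9 breaks in the same step, which takes the hydroxymethyl carbon off the tertiary nitrogen, and C1-N9 rises to a double bond. At the saddle point C1, N4, C6 and N9 form a ring of four atoms. Two neutral molecules result: aminomethanol `[NH2:4][CH2:6]O`, in which C6 now bears N4 and the hydroxyl oxygen, and the imine `[CH2:1]=[N:9]C`, in which C1 is a methylene end double-bonded to N9, and N9 bears the methyl group. Gas phase, electronic energies, barriers from the minimum at the reactant end of the path; the geometries come from B3LYP-D3(BJ)/def2-SVP. At B3LYP-D3(BJ)/def2-SVP this step's barrier is 88.9 kcal/mol, at ωB97M-V/def2-TZVP 93.7 kcal/mol: a move by +4.8 kcal/mol. The class's own record, 162 steps computed alike: a median move of +0.1 kcal/mol, eight of ten from -2.4 kcal/mol to +4.5 kcal/mol: this step lies over the upper end of that span. In the median the class hardly moves, by +0.1 kcal/mol: what matters is the allowance; what carries over to a next step computed alike is the barrier at B3LYP-D3(BJ)/def2-SVP plus the class's median, with an allowance of 4.4 kcal/mol, as an estimate of the barrier at ωB97M-V/def2-TZVP: it held in eight of ten or more of these steps. Left as it stands, this step's 88.9 kcal/mol at B3LYP-D3(BJ)/def2-SVP lies 4.8 kcal/mol from its barrier at ωB97M-V/def2-TZVP; once the median is added the distance is 4.7 kcal/mol (the sum: 89.0 kcal/mol): outside the allowance. This step belongs to the 162 steps counted.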